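`C/[C:4](=[CH:7]/[C:9](c1ncco1)=[O:2])[O:5][SiH:6](C)C`

You have to make O2-Si6 and break O5-Si6 in this reaction: `C/[C:4](=[CH:7]/[C:9](c1ncco1)=[O:2])[O:5][SiH:6](C)C>>C[C:4](/[CH:7]=[C:9](/c1ncco1)[O:2][SiH:6](C)C)=[O:5]`. As drawn, from left to right, this step is a 1,5-shift of a silyl group between the two oxygens of a silyl enol ether of a 1,3-dicarbonyl compound. What do you have on the left? The reactant `C/[C:4](=[CH:7]/[C:9](=[O:2])c1ncco1)[O:5][SiH:6](C)C` holds a chain of three carbons, C4, C7 and C9, with an oxygen on each end of the chain. C4 bears a methyl group and O5, and a double bond joins it to C7. C7 bears one hydrogen. C9 is a carbonyl carbon with O2 as its carbonyl oxygen, and its third partner is an oxazole, a ring of five atoms, attached through the ring carbon that lies between the ring oxygen and the ring nitrogen. And where is the silicon? Si6 stands on O5, and it bears one hydrogen and two methyl groups, which it keeps on both sides of the arrow. O2 carries no silicon on the left. What is new in the product `C[C:4](=[O:5])/[CH:7]=[C:9](\[O:2][SiH:6](C)C)c1ncco1`? O2-Si6 forms and O5-Si6 breaks, so the same silyl group now stands on O2. C4-O5 rises to a double bond and C7-C4 drops to a single bond, so C4 is now the carbonyl carbon of an acetyl group. C9-C7 rises to a double bond and O2-C9 drops to a single bond, so C9 now bears the silylated oxygen, the oxazole and a double bond to C7, which still bears its one hydrogen.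

Geometries from B3LYP-D3(BJ)/def2-SVP; on them electronic energies in the gas phase, barriers from the reactant at its lowest located minimum. 9.3 kcal/mol at M06-2X/def2-TZVP, 7.9 kcal/mol at ωB97M-V/def2-TZVP: this step's barrier moves by -1.4 kcal/mol between the two. The 96 steps of its class computed alike show -1.3 kcal/mol in the median for that change, eight of ten between -1.8 kcal/mol and -0.6 kcal/mol: this step lies inside that span. In eight of ten or more of these steps the class's median, added to the barrier at M06-2X/def2-TZVP, gave the barrier at ωB97M-V/def2-TZVP to within 0.7 kcal/mol: on a next step of the class computed alike allow for that much. For this step the sum is 8.0 kcal/mol and the barrier at ωB97M-V/def2-TZVP 7.9 kcal/mol: 0.1 kcal/mol apart, within the allowance; without the median added the miss is 1.4 kcal/mol; this step is one of the 96 steps counted.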